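Bonds to make in `COC(=O)[C:5]([C:8](C)=[CH2:4])=[CH2:1].[CH2:3]=[O:7]>>COC(=O)[C:5]1=[C:8](C)[CH2:4][O:7][CH2:3][CH2:1]1`: C1-C3 and C4-O7, and nothing breaks outright; every other change in the drawing is a change of bond order. As drawn, from left to right, this step is a hetero-Diels-Alder reaction of a diene with a heterodienophile.

The diene is `[CH2:4]=[C:8](C)[C:5](=[CH2:1])C(=O)OC`, a chain of four carbons, C1, C5, C8, C4, with double bonds C1-C5 and C8-C4 joined through the single bond C5-C8. The two ends, C1 and C4, are bare methylene ends with two hydrogens each. The substituents stand on the inner carbons: C5 carries the methyl ester group and C8 a methyl group. That makes the diene unsymmetrical, with C1 bonded to the ester-bearing carbon and C4 bonded to the methyl-bearing one. The partner is `[CH2:3]=[O:7]`, formaldehyde: C3 bears two hydrogens, O7 bears no other atom, and C3-O7 is the double bond that reacts.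

The pairing as drawn puts C1 on the carbon of the partner and C4 on its oxygen. C1-C5 drops to a single bond, C8-C4 drops to a single bond, and C3-O7 drops to a single bond. C5-C8 rises to a double bond.

The product `COC(=O)[C:5]1=[C:8](C)[CH2:4][O:7][CH2:3][CH2:1]1` has a new six-membered ring of five carbons and one oxygen, closed by C1-C3 and C4-O7. Its one double bond carries the ester group on C5 and the methyl group on C8. C1, C3 and C4 are now methylene groups of the ring, and O7 is its ether oxygen.

Gas phase, electronic energies, barriers from the separated molecules; the geometries come from B3LYP-D3(BJ)/def2-SVP. The barrier of this step: 15.7 kcal/mol at B3LYP-D3(BJ)/def2-SVP; 18.5 kcal/mol at B3LYP-D3(BJ)/def2-TZVP; the move, +2.8 kcal/mol. In its class, 638 steps computed alike, the same change comes to +3.9 kcal/mol in the median and to between +3.0 kcal/mol and +4.9 kcal/mol in eight of ten: this step lies under the lower end of that span. In eight of ten or more of these steps the class's median, added to the barrier at B3LYP-D3(BJ)/def2-SVP, gave the barrier at B3LYP-D3(BJ)/def2-TZVP to within 1.0 kcal/mol: on a next step of the class computed alike allow for that much. For this step the sum is 19.6 kcal/mol and the barrier at B3LYP-D3(BJ)/def2-TZVP 18.5 kcal/mol: 1.1 kcal/mol apart, outside the allowance.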